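Student: This cation carries a chlorine and a tert-butyl group; what happens to its atoms in this step, and how high is the barrier?

Tutor: Read the groups off the reaction as drawn, `CC(C)(C)/[CH:2]=[C:1](\Cl)C(=[OH+])[CH:8]=[CH2:3]>>CC(C)(C)[C@@H:2]1[CH2:3][CH+:8]C(O)=[C:1]1Cl`, where a tert-butyl group and one hydrogen sit on C2 and a chlorine sits on C1. As drawn, from left to right, this step is a Nazarov cyclisation. C2 and C1 share a double bond. C1 is attached to an unlabelled carbon, which I will call the middle carbon, and this carbon carries the oxygen through a double bond. That oxygen bears one hydrogen and the formal positive charge of the molecule. On the other side of the middle carbon stands C8, which bears one hydrogen and shares a double bond with C3, and C3 is a terminal methylene carbon with two hydrogens. Follow the chain from one end to the other: C2, C1, the middle carbon, C8, C3. That makes five carbons, with the oxygen on the middle one and a double bond on each side of it. The two ends of the chain, C2 and C3, are the atoms that bond to each other.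

One bond forms in this step, C3-C2. C3-C8 drops to a single bond, and C1-C2 drops to a single bond. What is new in the product is a five-membered carbon ring, closed by C3-C2. C2 now bears the tert-butyl group and one hydrogen and is a stereocentre as drawn, and C3 is a ring methylene. C8 bears one hydrogen and now the formal positive charge. The oxygen is a hydroxyl group on the middle carbon, which shares a new double bond with C1, and the chlorine stays on C1.

B3LYP-D3(BJ)/def2-SVP, gas phase, for energies, geometries and harmonic frequencies alike; in this class one molecule passes through the saddle point, and both barriers count from the reactant at its lowest located minimum. Vibrations keep half a quantum each even at absolute zero: the zero-point energy; its change on the way to the saddle point goes into the barrier. This reaction's barrier: 18.0 kcal/mol in electronic energy, 17.5 kcal/mol with zero-point energy; the correction is -0.5 kcal/mol. In the 133 reactions counted for this class the median correction is -0.8 kcal/mol, four in five from -1.0 kcal/mol to -0.5 kcal/mol. What to try on a further reaction of the class: take off 0.8 kcal/mol, allow a margin of 0.3 kcal/mol; at least four cases in five stayed inside that. Here: 17.2 kcal/mol with the median correction, 17.5 kcal/mol by the calculation: 0.3 kcal/mol apart, inside the margin.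

How often such an estimate holds was counted on some computed cases of the class; for further cases it may hold less often.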